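`CC[C@]1(C)C[C@@:7]2(C)[N:8]=[N:9][C@@H:6]1[N:3]=[N:2]2`

C7-N2 and N3-C6 break in this step. C7-N8 rises to a double bond, C6-N9 rises to a double bond, and N9-N8 drops to a single bond. N2-N3 is drawn double in the reactant and triple in the departing `[N:3]#[N:2]`. The reactant `CC[C@]1(C)C[C@:7]2(C)[N:2]=[N:3][C@H:6]1[N:9]=[N:8]2` is a bicycle: C7 and C6 are the bridgeheads, joined by the N8-N9 bridge, the N2-N3 bridge and a two-carbon bridge with the ethyl and methyl groups on one of its carbons. What stays behind is `CC[C@@]1(C)C=NN=C(C)C1`, a six-membered ring.

How high is the saddle point on the way there? And when I write down "the barrier", which number do I mean? What happens to it as the kind of energy changes, and where does the count start?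

Convention first: barriers are counted from the reactant at its lowest located minimum; unless something else is named they are given in electronic energy, in the gas phase, at ωB97M-V/def2-TZVP//B3LYP-D3(BJ)/def2-SVP. For this loss of the nitrogen molecule, the calculation gives a 12.9 kcal/mol barrier in electronic energy above the reactant at its lowest located minimum at ωB97M-V/def2-TZVP//B3LYP-D3(BJ)/def2-SVP in the gas phase.

Everything below belongs to the same saddle point. With the zero-point term included, the step has an 11.0 kcal/mol barrier in electronic energy with zero-point energy above the reactant at its lowest located minimum at ωB97M-V/def2-TZVP//B3LYP-D3(BJ)/def2-SVP in the gas phase. Going from electronic energy to electronic energy with zero-point energy at B3LYP-D3(BJ)/def2-SVP in the gas phase lowers the barrier, counted from the reactant at its lowest located minimum, by 1.9 kcal/mol.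

Next is enthalpy. The enthalpy of activation is the difference in enthalpy between the transition state and the reactant. For this step the calculation arrives at an 11.3 kcal/mol barrier in enthalpy above the reactant at its lowest located minimum at ωB97M-V/def2-TZVP//B3LYP-D3(BJ)/def2-SVP in the gas phase. As for the correction on its own, going from electronic energy to enthalpy at B3LYP-D3(BJ)/def2-SVP in the gas phase lowers the barrier, counted from the reactant at its lowest located minimum, by 1.6 kcal/mol.

Then free energy. The harmonic treatment yields a 10.8 kcal/mol barrier in free energy (harmonic, 1 atm) above the reactant at its lowest located minimum at ωB97M-V/def2-TZVP//B3LYP-D3(BJ)/def2-SVP in the gas phase. Going from electronic energy to free energy (harmonic, 1 atm) at B3LYP-D3(BJ)/def2-SVP in the gas phase lowers the barrier, counted from the reactant at its lowest located minimum, by 2.1 kcal/mol. With the low modes handled the Grimme way, the same saddle point has a 10.7 kcal/mol barrier in free energy (low modes after Grimme, 1 atm) above the reactant at its lowest located minimum at ωB97M-V/def2-TZVP//B3LYP-D3(BJ)/def2-SVP in the gas phase.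

The standard state comes last in this line. Changing it gives a 10.8 kcal/mol barrier in free energy (harmonic, 1 M) above the reactant at its lowest located minimum at ωB97M-V/def2-TZVP//B3LYP-D3(BJ)/def2-SVP in the gas phase, and for the Grimme treatment of the low modes it gives a 10.7 kcal/mol barrier in free energy (low modes after Grimme, 1 M) above the reactant at its lowest located minimum at ωB97M-V/def2-TZVP//B3LYP-D3(BJ)/def2-SVP in the gas phase.

Now the starting point. Does the path itself offer a place to begin the count? The step then has a 12.7 kcal/mol barrier in electronic energy above the minimum at the reactant end of the path at ωB97M-V/def2-TZVP//B3LYP-D3(BJ)/def2-SVP in the gas phase.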